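`C[C:6]1(C)[CH:4]=[CH:8][CH:7]=[C:3](c2ccc([N+](=O)[O-])cc2)[S:1]1`

A: Two methyl groups sit on C6, which is bonded to S1, and a para-nitrophenyl group sits on C3, the other ring neighbour of S1: `C[C:6]1(C)[CH:4]=[CH:8][CH:7]=[C:3](c2ccc([N+](=O)[O-])cc2)[S:1]1>>C[C:6](C)=[CH:4]/[CH:8]=[CH:7]\[C:3](c1ccc([N+](=O)[O-])cc1)=[S:1]`.

B: What kind of step is that?

A: The step drawn here, read from left to right, is a six-electron ring opening of a 2H-thiopyran, in which the bond from sulfur to the saturated ring carbon breaks, to an open-chain thiocarbonyl compound with a cis middle double bond.

B: Which bonds does the drawing ask to change?

A: S1-C6 breaks. S1-C3 rises to a double bond, and so do C6-C4 and C8-C7. C4-C8 and C7-C3 each drop to a single bond.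

B: What would one expect from these structures alone, before any energy?

A: The forecaster reasoned that the opening trades a carbon-sulfur single bond for a carbon-sulfur double bond and a carbon-carbon single bond for a carbon-carbon double bond, but that tally is mistaken: the carbon-carbon double bonds only shift, and the net exchange is a carbon-sulfur sigma bond for a carbon-sulfur pi bond. The forecaster argued that carbon-sulfur pi bonds are weak, so the exchange should be unfavourable. The forecaster expected conjugation along the open chain and into the aryl ring to offset part of that cost.

B: And the climb to the saddle point?

A: The forecaster reasoned that the climb must pay for partly breaking the strong S1-C6 bond. The forecaster expected the two methyl groups on C6 to ease that climb, since they should stabilise the emerging alkene.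

B: Then let us have the energies. What do they refer to?

A: Conventions first: unless something else is named, an energy here is an electronic energy at ωB97M-V/def2-TZVP on geometries from B3LYP-D3(BJ)/def2-SVP in the gas phase, and a barrier is counted from the reactant at its lowest located minimum.

B: How high is the barrier on that footing?

A: The climb comes out as a 31.2 kcal/mol barrier in electronic energy above the reactant at its lowest located minimum at ωB97M-V/def2-TZVP//B3LYP-D3(BJ)/def2-SVP in the gas phase. The blind forecast of 30.0 kcal/mol for the barrier in electronic energy above the reactant at its lowest located minimum at ωB97M-V/def2-TZVP//B3LYP-D3(BJ)/def2-SVP in the gas phase lies 1.2 kcal/mol under the calculated value and counts as a hit.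

B: That is the bare electronic energy. What comes next?

A: A molecule keeps some vibrational motion even in its lowest state, and the next term counts the energy of that motion. With that term comes a 29.8 kcal/mol barrier in electronic energy with zero-point energy above the reactant at its lowest located minimum at ωB97M-V/def2-TZVP//B3LYP-D3(BJ)/def2-SVP in the gas phase.

B: And the thermal terms?

A: Enthalpy brings a 29.9 kcal/mol barrier in enthalpy above the reactant at its lowest located minimum at ωB97M-V/def2-TZVP//B3LYP-D3(BJ)/def2-SVP in the gas phase. Free energy brings a 29.8 kcal/mol barrier in free energy (harmonic, 1 atm) above the reactant at its lowest located minimum at ωB97M-V/def2-TZVP//B3LYP-D3(BJ)/def2-SVP in the gas phase. The other standard state gives a 29.8 kcal/mol barrier in free energy (harmonic, 1 M) above the reactant at its lowest located minimum at ωB97M-V/def2-TZVP//B3LYP-D3(BJ)/def2-SVP in the gas phase.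

B: Does the treatment of low modes enter?

A: It does, and the calculation has a 29.7 kcal/mol barrier in free energy (low modes after Grimme, 1 atm) above the reactant at its lowest located minimum at ωB97M-V/def2-TZVP//B3LYP-D3(BJ)/def2-SVP in the gas phase. Its partner in the other standard state is a 29.7 kcal/mol barrier in free energy (low modes after Grimme, 1 M) above the reactant at its lowest located minimum at ωB97M-V/def2-TZVP//B3LYP-D3(BJ)/def2-SVP in the gas phase.

B: What about the minimum at the reactant end of the path as a starting point?

A: That starting point gives a 31.2 kcal/mol barrier in electronic energy above the minimum at the reactant end of the path at ωB97M-V/def2-TZVP//B3LYP-D3(BJ)/def2-SVP in the gas phase.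

B: Where does the step lead?

A: The calculation finds a reaction energy of 22.7 kcal/mol in electronic energy between the minima at the two ends of the path at ωB97M-V/def2-TZVP//B3LYP-D3(BJ)/def2-SVP in the gas phase. Next comes a reaction energy of 17.2 kcal/mol in electronic energy between the minima at the two ends of the path at B3LYP-D3(BJ)/def2-SVP in the gas phase. Last stands a reaction energy of 19.2 kcal/mol in electronic energy between the separate, relaxed molecules of the two sides at ωB97M-V/def2-TZVP//B3LYP-D3(BJ)/def2-SVP in the gas phase. The blind forecast of 10.0 kcal/mol for the reaction energy in electronic energy between the separate, relaxed molecules of the two sides at ωB97M-V/def2-TZVP//B3LYP-D3(BJ)/def2-SVP in the gas phase lies 9.2 kcal/mol under the calculated value.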